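`[Pd+:3]([c:6]1n2c(c(C(C)C)sc2nc1C(N1CCN(C2CCCC2)C(C1)=O)=O)C)(<-[P:4](c1ccccc1)(C)C)<-[OH:5][B-:2]([c:1]1ccc(F)cc1)(O)O`

Both sides of the step share a lot: Pd3 holds the same fused ring pair through C6, it holds the same phosphorus ligand through P4, and O5 sits on both Pd3 and B2 throughout: `[Pd+:3]([c:6]1n2c(c(C(C)C)sc2nc1C(N1CCN(C2CCCC2)C(C1)=O)=O)C)(<-[P:4](c1ccccc1)(C)C)<-[OH:5][B-:2]([c:1]1ccc(F)cc1)(O)O>>[Pd:3](<-[P:4](C)(c1ccccc1)C)([c:1]1ccc(cc1)F)([c:6]1n2c(C)c(C(C)C)sc2nc1C(N1CCN(C(C1)=O)C1CCCC1)=O)<-[OH:5][B:2](O)O`. The fused pair is a sulfur ring and a nitrogen ring that share a nitrogen atom. The sulfur ring carries a methyl and an isopropyl group. In the nitrogen ring, C6 lies next to the shared nitrogen, and the carbon beside C6 carries an amide leading into a piperazinone ring with a cyclopentyl group on its far nitrogen. The phosphine is dimethylphenylphosphine, bound through P4. On the start side, Pd3 carries a positive charge and B2 a negative one, with B2 holding O5, its hydroxyl groups and a fluorophenyl ring through C1. On the end side both charges are gone, B2 holds oxygens alone, and the fluorophenyl ring sits on Pd3. That ring is the traveller. What happens here is an aryl transfer from boron to palladium (a transmetalation). Pd3-C1 forms and C1-B2 breaks. Now for what the drawing leaves open. The source of both energies and geometries is OrbMol v2 (a neural network potential). Where does C1 sit before the step begins? The drawing leaves it out, but C1 bridges B2 and Pd3 from the start. What lies across from what on palladium at the top of the path? At the saddle point C1 stands opposite P4, and O5 opposite C6. Now the shape, starting with the contacts that carry the change. Pd3-C1 goes from 2.31 Å in the first minimum to 2.15 Å at the transition state and to 2.04 Å in the second minimum. C1-B2 goes from 1.66 Å in the first minimum to 2.01 Å in the transition structure. The potential mimics ωB97M-V in def2-TZVPD. Next comes the oxygen link, which holds the boron unit on the metal throughout. B2-O5 is 1.47 Å at the saddle point, against 1.56 Å in the first minimum and 1.40 Å in the second minimum. In the first minimum Pd3-O5 is 2.10 Å, at the transition state 2.13 Å. The angle C1-Pd3-O5 reads 81° at the saddle, against 71° in the first minimum and 89° in the second minimum. Last, the ligands that stay on the metal. In the first minimum Pd3-P4 is 2.24 Å, at the saddle point 2.29 Å, in the second minimum 2.36 Å. Pd3-C6 keeps the value 1.97 Å from start to end. Then the energies. Counting starts at the first minimum, with gas-phase electronic energy. The path from start to end crosses a 12.3 kcal/mol barrier. A single initial conformer stands behind the barrier. The end minus the start comes to -0.2 kcal/mol, and the two count as level. No further arrangement of the groups round palladium was computed.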